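`C[n:9]1[n:8][n:3][c:5](-c2ccccc2[N+](=O)[O-])[n:1]1`

Two groups can be read off at the reacting atoms as drawn. N9 bears a methyl group, and C5 bears a phenyl ring with a nitro group on the ring carbon ortho to the point of attachment. The step is drawn as `C[n:9]1[n:8][n:3][c:5](-c2ccccc2[N+](=O)[O-])[n:1]1>>C[N-:9][N+:1]#[C:5]c1ccccc1[N+](=O)[O-].[N:8]#[N:3]`. The step drawn here, read from left to right, is a loss of dinitrogen from a 2-substituted tetrazole to a nitrile imine.

The reactant is built on a five-membered ring of four nitrogens and one carbon, and no atom of that ring carries a formal charge. Within it, N9 has N8 and N1 as ring neighbours, and C5 has N3 and N1. N8, N3 and N1 carry no substituent. Two bonds break: C5-N3 and N9-N8. The ring is thereby opened at two places, and two separate molecules stand on the product side. No pair of atoms is bonded there that was unbonded in the reactant. One product is dinitrogen, which consists of N8 and N3 alone. The other is an open chain in which N9 has the methyl carbon and N1 as its two neighbours, N1 has N9 and C5, and C5 has N1 and the carbon of the phenyl ring. C5-N1 and N8-N3 are ring bonds in the reactant, and each is drawn as a triple bond on the product side. In the open chain, N9 carries a formal negative charge and N1 a formal positive charge.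

One set of geometries, optimised at B3LYP-D3(BJ)/def2-SVP, serves both levels; a reaction energy is the difference between the separate, relaxed molecules of the two sides; all energies are electronic energies in the gas phase. At B3LYP/def2-SVP this step's reaction energy is 16.6 kcal/mol; at B3LYP-D3(BJ)/def2-SVP it is 20.6 kcal/mol: the reaction energy shifts by +4.0 kcal/mol. Among the 274 steps counted for this class, the median shift is +3.6 kcal/mol, with eight of ten between +2.9 kcal/mol and +4.3 kcal/mol; among those counted, this step lies inside that span. For a further step of this class, its reaction energy at B3LYP/def2-SVP plus 3.6 kcal/mol stands for the one at B3LYP-D3(BJ)/def2-SVP, allowing 0.7 kcal/mol, as far as that span reaches from the median; it is the shift's spread that the margin measures: how near either level comes to the true value is another matter. For this step the rule yields 16.6 kcal/mol plus 3.6 kcal/mol, that is 20.2 kcal/mol, against 20.6 kcal/mol at B3LYP-D3(BJ)/def2-SVP, 0.4 kcal/mol away, inside the margin.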